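`O=[C:6]1[CH2:8][C@:1](C2OCCO2)(C(F)(F)F)[O:4]1`

On the ring carbon C1 of this beta-lactone sit a trifluoromethyl group and a dioxolane ring, and the step as drawn is `O=[C:6]1[CH2:8][C@:1](C2OCCO2)(C(F)(F)F)[O:4]1>>O=[C:6]=[CH2:8].FC(F)(F)[C:1](C1OCCO1)=[O:4]`. The step drawn here, read from left to right, is a [2+2] cycloreversion of a beta-lactone to a ketene and a carbonyl compound.

The reactant `O=[C:6]1[CH2:8][C@:1](C2OCCO2)(C(F)(F)F)[O:4]1` is built around a four-membered ring of C1, O4, C6 and C8. The dioxolane ring is a five-membered ring with two oxygens, attached to C1 through the carbon that lies between those two oxygens. That carbon carries one hydrogen. With O4 and C8 as its ring neighbours, C1 bears four different groups and is the one stereocentre of the molecule. O4 is the ring oxygen, joined to C1 on one side and to the carbonyl carbon C6 on the other. C6 carries the carbonyl oxygen outside the ring. C8 is a methylene carbon between C6 and C1, with two hydrogens and no other substituent. The trifluoromethyl group and the dioxolane ring both lie outside the bonds that change.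

Two ring bonds break, C8-C1 and O4-C6, and they stand opposite each other in the ring. The four-membered ring opens into two molecules. In the ketene `[CH2:8]=[C:6]=O`, C8-C6 rises to a double bond, and C6 now bears two double bonds, one to C8 and one to its oxygen. In `[O:4]=[C:1](C1OCCO1)C(F)(F)F`, C1-O4 rises to a double bond: C1 is now a ketone carbon bearing the trifluoromethyl group and the dioxolane ring, and it is no longer a stereocentre.

Both barriers are electronic energies in the gas phase, counted from the reactant at its lowest located minimum, on geometries from B3LYP-D3(BJ)/def2-SVP. +0.6 kcal/mol: by so much this step's barrier moves from M06-2X/def2-TZVP, 53.7 kcal/mol, to ωB97M-V/def2-TZVP, 54.3 kcal/mol. Its class, 164 steps computed alike, has a median of +0.7 kcal/mol for that change, with eight of ten from +0.1 kcal/mol to +1.6 kcal/mol: this step lies inside that span. Add the class's median to a barrier at M06-2X/def2-TZVP: in eight of ten or more of these steps the sum lay within 0.9 kcal/mol of the barrier at ωB97M-V/def2-TZVP; on a next step of the class allow for as much. This step's own sum, 54.4 kcal/mol, misses its barrier at ωB97M-V/def2-TZVP by 0.1 kcal/mol: within the allowance; taken as it is, the barrier at M06-2X/def2-TZVP misses that at ωB97M-V/def2-TZVP by 0.6 kcal/mol; this step is itself among the 164 steps counted.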